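`Cl[C:2]1=[CH:3][CH:9]=[CH:1]C1.O=C/[CH:8]=[CH:4]/Cl>>O=C[C@H:8]1[C@:2]2(Cl)C[C@@H:1]([CH:9]=[CH:3]2)[C@@H:4]1Cl`

`Cl[C:2]1=[CH:3][CH:9]=[CH:1]C1.CC/[CH:4]=[CH:8]/C=O>>CC[C@@H:4]1[C@@H:1]2C[C@@:2](Cl)([CH:3]=[CH:9]2)[C@H:8]1C=O`

The pair shown is made of two reactions of a single class: from left to right as drawn, a Diels-Alder reaction each time.

Same diene on the left-hand side of the chloro member and the ethyl member: a five-membered carbon ring with a chlorine on C2, double bonds at C2-C3 and C9-C1, and an unlabelled methylene closing the ring between C1 and C2. The other molecule on the left-hand side has the double bond C8-C4, with a formyl group on C8. Right-hand side, each time: one bridged bicyclic molecule. It has two bonds that the left-hand side does not, C2-C8 and C1-C4, and these join the two molecules. C2-C3, C9-C1 and C8-C4 each drop to a single bond, and C3-C9 rises to a double bond. So C1, C9, C3, C2, C8 and C4 now make a six-membered ring, with the methylene as a one-carbon bridge between C1 and C2.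

The one group that changes from member to member is the group on C4: a chlorine in the chloro member, an ethyl group in the ethyl member. It sits directly on an atom whose bonds change. On the left-hand side that atom is a doubly bonded carbon; on the right-hand side it is a ring carbon bonded to C1 and C8.

Right-hand side less left-hand side, taken between the separate, relaxed molecules of the two sides: that is either member's reaction energy; lower means further towards the negative; at 1.0 kcal/mol or less apart, two reaction energies are too close to call; gas phase and electronic energy are common to the four reaction energies; the structures of reactants and products were optimised once, at B3LYP-D3(BJ)/def2-SVP, and both levels use them.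

The reaction energies at M06-2X/def2-TZVP are -27.3 kcal/mol (the chloro member) and -24.0 kcal/mol (the ethyl member); the two differ by 3.3 kcal/mol, with the chloro member the lower.

At ωB97M-V/def2-TZVP, -31.4 kcal/mol is computed as the reaction energy of the chloro member, -28.0 kcal/mol as that of the ethyl member; the difference comes to 3.4 kcal/mol, and the lower value belongs to the chloro member.

The difference, the ethyl member's reaction energy less the chloro member's, is itself a reaction energy: that of a formal exchange, the ethyl member's reaction run forwards and the chloro member's run backwards.

The chloro member's reaction energy shifts by -4.1 kcal/mol between M06-2X/def2-TZVP and ωB97M-V/def2-TZVP; the ethyl member's shifts by -4.0 kcal/mol; that takes the difference from +3.3 kcal/mol to +3.4 kcal/mol: a change of 0.1 kcal/mol.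

In this class, where 3,579 pairs of 3,823 reactions are counted, signs aside, the median is 2.6 kcal/mol for a reaction energy's shift and 0.2 kcal/mol for a difference's change, and 0.4 kcal/mol bounds the change in eight pairs out of ten; of 2,149 pairs with a lower member at M06-2X/def2-TZVP, that member is still the lower at ωB97M-V/def2-TZVP in 2,058, the other one in none, and the call is too close in 91; that count includes this pair.

Looking ahead to the next pair of this class, carry the difference at M06-2X/def2-TZVP over unchanged; eight times out of ten the difference at ωB97M-V/def2-TZVP lies within 0.4 kcal/mol of that; the lower member stays the lower in 2,058 of 2,149 pairs that can be ranked; single reaction energies are shifted at least twice as much, 2.6 kcal/mol against 0.2 kcal/mol in the median; what is measured is the change of level, not the error of either level.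

Held against that rule, this pair's difference changes by 0.1 kcal/mol, within the rule's 0.4 kcal/mol; the chloro member stays the lower member, at M06-2X/def2-TZVP and at ωB97M-V/def2-TZVP.

How often such an estimate holds was counted on some computed cases of the class; for further cases it may hold less often.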